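The reactant `N[C:1](=O)[CH2:2][NH:9][OH:8]` carries a primary amide at one end and a hydroxylamine unit at the other. C1 is the amide carbon: it bears the carbonyl oxygen and the amino group, and it is joined to the methylene carbon C2. C2 is bonded to N9, N9 to O8, and O8 holds H8. The products are `[O-:8][NH+:9]=[CH2:2]`, in which N9 bears a formal positive and O8 a formal negative charge, and `N[CH:1]=O`, in which the former H8 sits on C1. Reading one side against the other, C2-C1 breaks, O8-H8 breaks and C1-H8 forms, while C2-N9 rises to a double bond. The reacting atoms C1, C2, N9, O8 and H8 close a ring of five atoms at the transition state.

From the structures one would expect a fragmentation pushed by the lone pair on N9. The forecaster reasoned that a growing double bond from N9 to C2 should force C2-C1 to give way, and that C1 could accept H8 only afterwards. The forecaster argued that the amino group on C1 should make this carbon a poor acceptor for the hydrogen until the carbon skeleton had parted. It therefore expected C2-C1 to change before O8-H8, with H8 staying on O8 until late. The forecaster concluded that the transition state would be late and that the path would run in two stages, cleavage in one and delivery of the hydrogen in the other. On the energy, the forecaster reasoned that two strong bonds would be given up for a carbon-hydrogen bond and a partly charge-separated pi bond, so that the barrier should be large. The forecaster thought that the small ring would add to it.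

Two conventions come before the path itself. For the energies, what follows is electronic energy at B3LYP-D3(BJ)/def2-SVP in the gas phase wherever nothing else is named, with each barrier counted from the minimum at the reactant end of the path. For the bonds, the bond orders are of Wiberg's kind, in the IAO basis.

The place to look on the way up is the carbon skeleton and the position of H8 between O8 and C1. In the calculation, 25% into the stretch of the path in which the bonds change, the electronic energy at B3LYP-D3(BJ)/def2-SVP in the gas phase stands at 33.9 kcal/mol above the minimum at the reactant end of the path; C1-H8 is 1.84 Å long (bond order 0.09), C2-C1 is 2.00 Å long (0.67), O8-H8 is 0.98 Å long (0.78).

The next thing to look at is the same three bonds at the top of the profile. Where does the transition state lie? By the computed path, the transition state lies at 51% of the stretch of the path in which the bonds change. At this point of the climb, 51% into the stretch of the path in which the bonds change, the electronic energy at B3LYP-D3(BJ)/def2-SVP in the gas phase stands at 50.3 kcal/mol above the minimum at the reactant end of the path; C1-H8 is 1.42 Å long (bond order 0.42), C2-C1 is 2.21 Å long (0.34), O8-H8 is 1.22 Å long (0.46). Regarding the relative advance of the two breaking bonds, at the transition state, O8-H8 is less advanced than C2-C1. The blind forecast that the transition state would be late does not hold: judged by how far the bond changes have come, the transition state is central.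

Do the bonds change one after the other? For the carbon skeleton, C2-C1 is half changed at 44% of the stretch of the path in which the bonds change. For the bond that holds the hydrogen, O8-H8 is half changed at 52% of that stretch. On the sequence: the blind forecast that C2-C1 would change before O8-H8 along the path has the numbers leaning in its favour: they put C2-C1 ahead, though not by enough on every measure for a firm call. As to the form of the path, the forecast that the path would run in two stages does not hold: the path has a single stage.

How high is the climb? The optimised saddle point corresponds to a barrier of 50.3 kcal/mol in electronic energy above the minimum at the reactant end of the path at B3LYP-D3(BJ)/def2-SVP in the gas phase. A single-point energy on the same geometries yields a barrier of 57.8 kcal/mol in electronic energy above the minimum at the reactant end of the path at ωB97M-V/def2-TZVP//B3LYP-D3(BJ)/def2-SVP in the gas phase. For the height, the blind forecast of 49.0 kcal/mol for the barrier in electronic energy above the minimum at the reactant end of the path at B3LYP-D3(BJ)/def2-SVP in the gas phase was 1.3 kcal/mol too low, which counts as a hit.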